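`CCS(=O)(=O)c1ccc2nn(-c3cc[c:4]([I:2])cc3)nc2c1.[Cu:3]<-1([N:1]2CCCC2=O)<-[n]2ccc(C(C)(C)C)cc2-c2cc(cc[n]21)C(C)(C)C`

How high is the barrier for a copper complex to open the C4-I2 bond of an aryl iodide? The step links that aryl iodide and a copper amidate complex, drawn here: `CCS(=O)(=O)c1ccc2nn(-c3cc[c:4]([I:2])cc3)nc2c1.[Cu:3]<-1([N:1]2CCCC2=O)<-[n]2ccc(C(C)(C)C)cc2-c2cc(cc[n]21)C(C)(C)C>>[Cu:3]<-1([I:2])([c:4]2ccc(-n3nc4c(n3)ccc(S(CC)(=O)=O)c4)cc2)([N:1]2CCCC2=O)<-[n]2c(-c3cc(cc[n]13)C(C)(C)C)cc(cc2)C(C)(C)C`. What happens here is the cleavage of an aryl-halogen bond at a neutral copper complex, an oxidative addition. The iodine I2 sits on C4 of a benzene ring; the carbon opposite C4 carries a benzotriazole through its central nitrogen, and the benzo ring of that unit bears an ethylsulfonyl group. The metal Cu3 belongs to the other molecule, with the lactam nitrogen N1 bonded to it. OrbMol v2 (a neural network potential) produced geometries and energies. The ligands of Cu3 at the start include di-tert-butylbipyridine and a deprotonated pyrrolidinone. As the drawing has it, Cu3-C4 and Cu3-I2 form while C4-I2 breaks. This is one step of the cycle, from a complex treated as formed. At the start the two drawn molecules lie together as a single complex. The aryl halide is not yet bound to Cu3 at the start, and its approach is part of the climb. The complex was taken as a singlet throughout.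

The forecaster was given the structures, the type of step, the method and a remark on the start, and no number. The forecaster began from a copper centre made rich in electrons by the deprotonated lactam nitrogen N1 and by a bipyridine strengthened as a donor by its tert-butyl groups, and it pictured a concerted insertion of the metal into the C4-I2 bond. It judged the aryl ring a modest help, as the benzotriazolyl group, activated by the distant ethylsulfonyl group, drew electron density away and lowered the acceptor orbital of that bond, and iodide was the easiest halide to cleave. Against this it weighed the intrinsic cost of reaching copper(III), where the metal gave up a filled shell and took on a crowded arrangement that the bipyridine had to accommodate. It also reasoned that any attraction between aryl iodide and complex at the start added to the apparent climb, and that charge moving toward iodide found no stabilising surroundings in the gas phase. On those considerations, the forecaster expected a substantial barrier. It took the final form as uphill, with copper(III) poorly stabilised and the new copper-aryl and copper-iodide bonds, helped by the strong amidate donor, repaying much of the cost. An uphill step, it concluded, pointed to a fairly late saddle point, with Cu3-C4 largely formed and C4-I2 clearly stretched.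

OrbMol v2 aims to copy ωB97M-V/def2-TZVPD, and a small network trained at this level on like steps corrected its electronic energies. The electronic energies hold no zero-point energy. Values are gas-phase electronic energy, counted from the first minimum. The path passes through a saddle point 31.5 kcal/mol above the start. A single arrangement and conformer of the partners was followed, and a lower one may exist. The guess for the barrier, 24.0 kcal/mol, lay 7.5 kcal/mol too low. Counted from the start, the final form is 25.3 kcal/mol higher. On the end minus the start the forecaster offered 8.0 kcal/mol, which is 17.3 kcal/mol too low. The final form then faces a return barrier of 6.2 kcal/mol.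

The geometry of the reacting atoms follows. At the transition state C4-I2 reads 2.41 Å; it is 2.09 Å before the step and 3.03 Å after the step. The guess for C4-I2 at the saddle point, 2.40 Å, proved 0.01 Å too short. Cu3-C4 passes from 2.06 Å in the transition state to 1.90 Å after the step. On Cu3-C4 at the transition state the forecaster named 2.00 Å, which is 0.06 Å too short. Cu3-I2 is 2.54 Å in the transition structure and 2.49 Å after the step. The angle C4-Cu3-I2 goes from 62° in the transition state to 86° after the step. The angle N1-Cu3-C4 runs from 93° at the saddle point to 85° after the step. Cu3-N1 moves from 1.97 Å at the transition state to 1.90 Å after the step. Copper holds one nitrogen of the chelating ligand only loosely at the end of this step.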